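The discussion begins with two reactions from one series: the fluoro member, `O=[C:7]=[CH:3]F.CC(C)(C)[CH:4]=[O:6]>>CC(C)(C)[C@H:4]1[C@H:3](F)[C:7](=O)[O:6]1`, and the methyl member, `C[CH:3]=[C:7]=O.CC(C)(C)[CH:4]=[O:6]>>CC(C)(C)[C@@H:4]1[C@@H:3](C)[C:7](=O)[O:6]1`. They differ in one place. The varied partner `O=[C:7]=[CH:3]F` carries a fluorine atom on C3, and the varied partner `CC=C=O` carries a methyl group on that same carbon. The chloro and bromo members complete the series, with `O=C=CCl` and `O=C=CBr` as their varied partners. The other partner is `CC(C)(C)C=O` in all four.

The bond changes are common to the series. C3-C4 forms between the carbon that bears the varied group and the carbonyl carbon of the other partner. C7-O6 forms between the central carbon of the varied partner and the carbonyl oxygen of the other partner. C3-C7 drops to a single bond, and C4-O6 drops to a single bond. Every drawn product holds a four-membered ring of three carbons and one oxygen. All four members share these labels, and each bond named below is the same bond in every member.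

The varied group sits directly on C3, a reacting atom, and it stays there in the product. In the ring, C3 stands between C7, the carbonyl carbon, and C4, which bears the tert-butyl group. As drawn, the members fall into two sets: the fluoro, chloro and bromo members put a halogen atom on C3, and the methyl member puts a carbon there. Within the first set, the halogen atom is the one change in the connections.

How high is the barrier for each member, and how widely do the four spread? What else changes from member to member alongside it? The drawn structures leave these questions open. Everything below concerns these four members alone, and each value is a computed one.

For the energies that come now, barriers are counted from the separated molecules; unless something else is named they are given in electronic energy, in the gas phase, at ωB97M-V/def2-TZVP//B3LYP-D3(BJ)/def2-SVP. In the calculation, in rising order of the barrier in electronic energy above the separated molecules at ωB97M-V/def2-TZVP//B3LYP-D3(BJ)/def2-SVP in the gas phase: the fluoro member, 11.0 kcal/mol; the chloro member, 15.9 kcal/mol; the bromo member, 17.3 kcal/mol; the methyl member, 22.3 kcal/mol. The computed spread comes to a range of 11.3 kcal/mol between the lowest and the highest value of the barrier in electronic energy above the separated molecules at ωB97M-V/def2-TZVP//B3LYP-D3(BJ)/def2-SVP in the gas phase in the series. Beside it stands a range of 11.1 kcal/mol between the lowest and the highest value of the barrier in electronic energy above the separated molecules at B3LYP-D3(BJ)/def2-SVP in the gas phase in the series.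

Now the reaction energies, which compare the separate molecules of the two sides. For the same four members, in rising order of the reaction energy in electronic energy between the separate, relaxed molecules of the two sides at ωB97M-V/def2-TZVP//B3LYP-D3(BJ)/def2-SVP in the gas phase: the fluoro member, -45.4 kcal/mol; the chloro member, -38.7 kcal/mol; the bromo member, -37.3 kcal/mol; the methyl member, -35.0 kcal/mol.

Does the reaction energy go along with the barrier here?

Among the four members, the reaction energy between the separate, relaxed molecules of the two sides rises with the barrier in electronic energy above the separated molecules at ωB97M-V/def2-TZVP//B3LYP-D3(BJ)/def2-SVP in the gas phase.

The discussion turns now to the transition state. The bond orders are of Wiberg's kind, in the IAO basis, at B3LYP-D3(BJ)/def2-SVP.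

How far has C7-O6 come at that point? In rising order of the share of its change in bond order that C7-O6 has made at the transition state: the fluoro member, 40%; the chloro member, 47%, and the bromo member, 49%, and the methyl member, 50%, about the same. And the length of that bond? In rising order of the length of C7-O6 at the transition state: the bromo member, 1.69 Å, and the chloro member, 1.69 Å, and the methyl member, 1.69 Å, about the same; the fluoro member, 1.75 Å.

The other new bond, C3-C4, forms at the carbon that bears the varied group. C3-C4 has made 23% of its change in bond order at the transition state of the fluoro member, and C3-C4 has made 31% of its change in bond order at the transition state of the methyl member. C3-C4 has made 27% of its change in bond order at the transition state of the chloro member, and C3-C4 has made 28% of its change in bond order at the transition state of the bromo member.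

What of the two new bonds as a pair? On average the two forming bonds stand at 32% of their change in bond order at the transition state of the fluoro member, and on average the two forming bonds stand at 40% of their change in bond order at the transition state of the methyl member. On average the two forming bonds stand at 37% of their change in bond order at the transition state of the chloro member, and on average the two forming bonds stand at 38% of their change in bond order at the transition state of the bromo member.

Where on the path does each transition state stand? The transition state of the fluoro member is early, and the transition state of the methyl member is central. The transition state of the chloro member is early, and the transition state of the bromo member is early.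

One value per member can describe how evenly the two new bonds change. The optimised structures give a synchronicity of 0.74 at the transition state of the fluoro member and a synchronicity of 0.76 at the transition state of the methyl member. For the remaining pair, the computed values are a synchronicity of 0.72 at the transition state of the chloro member and a synchronicity of 0.73 at the transition state of the bromo member.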